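The nitrile ylide `[CH2-:6][N+:3]#[C:9]c1ccccc1` carries a phenyl group on C9, and its methylene end C6, with the formal negative charge, stands on the positively charged nitrogen N3. Its partner is a terminal alkyne: `[CH:1]#[C:8]CC` in the ethyl member and `[CH:1]#[C:8]SC` in the methylthio member. C1 bears hydrogen in both, and C8 bears the group that varies, an ethyl group joined through carbon or a methylthio group joined through sulfur. The ethyl member is drawn as `c1ccc([C:9]#[N+:3][CH2-:6])cc1.CC[C:8]#[CH:1]>>CC[C:8]1=[CH:1][C:9](c2ccccc2)=[N:3][CH2:6]1`, and the methylthio member as `c1ccc([C:9]#[N+:3][CH2-:6])cc1.CS[C:8]#[CH:1]>>CS[C:8]1=[CH:1][C:9](c2ccccc2)=[N:3][CH2:6]1`. Two bonds form, C9-C1 and C6-C8. The drawn product holds a five-membered ring. The varied group therefore sits directly on an atom that receives a new bond.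

The forecaster reasoned that the ylide carbon C6 would attack C8 and that the barrier would depend mainly on how electrophilic C8 would be. It expected the ethyl group to push electron density toward the triple bond and so to leave C8 less electrophilic. A sulfur lone pair should polarise the alkyne and make C8 the electrophilic end. Sulfur should also lower the accepting orbital of the alkyne and steady the negative character arising next to it. The forecaster concluded that the methylthio member would have the lower barrier, and it guessed a size for the gap.

Unless the sentence names something else, read every energy as electronic energy at ωB97M-V/def2-TZVP on geometries from B3LYP-D3(BJ)/def2-SVP in the gas phase and every barrier as measured from the separated molecules. Taking the direction of the effect, the blind forecast that the methylthio member would have the lower barrier holds: the barrier in electronic energy above the separated molecules at ωB97M-V/def2-TZVP//B3LYP-D3(BJ)/def2-SVP in the gas phase for the ethyl member, 9.8 kcal/mol, is higher than that for the methylthio member, 5.3 kcal/mol. The blind forecast of 2.5 kcal/mol for the gap by which the methylthio member would lie below the other, both barriers taken in electronic energy above the separated molecules at ωB97M-V/def2-TZVP//B3LYP-D3(BJ)/def2-SVP in the gas phase, came out 2.0 kcal/mol too small, which counts as a hit. Set side by side, the barrier in electronic energy above the separated molecules at ωB97M-V/def2-TZVP//B3LYP-D3(BJ)/def2-SVP in the gas phase of the methylthio member lies 4.5 kcal/mol below that of the ethyl member.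

The transition state of each member comes next. By bond order is meant the Wiberg bond order in the IAO basis, at B3LYP-D3(BJ)/def2-SVP. The varied group stands on C8. The next bond to ask about is C6-C8. In the calculation, C6-C8 at the transition state of the ethyl member, 2.51 Å, is shorter than that bond at the transition state of the methylthio member, 2.69 Å. In terms of bond order, the share of its change in bond order that C6-C8 has made at the transition state of the methylthio member, 14%, is smaller than that at the transition state of the ethyl member, 20%.

The bond at the other end of the alkyne is C9-C1, between the phenyl-bearing carbon and the terminal carbon. C9-C1 at the transition state of the ethyl member, 2.45 Å, is longer than that bond at the transition state of the methylthio member, 2.37 Å, and the share of its change in bond order that C9-C1 has made at the transition state of the ethyl member, 18%, and that at the transition state of the methylthio member, 19%, are about the same. Inside the ethyl member, C6-C8 at the transition state of the ethyl member, 2.51 Å, is longer than C9-C1, 2.45 Å, and C6-C8 and C9-C1 are about equally far along at the transition state of the ethyl member. Inside the methylthio member, C6-C8 at the transition state of the methylthio member, 2.69 Å, is longer than C9-C1, 2.37 Å. The transition state is early in both members.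

Where the step ends is the remaining question: in the calculation, the reaction energy in electronic energy between the separate, relaxed molecules of the two sides at ωB97M-V/def2-TZVP//B3LYP-D3(BJ)/def2-SVP in the gas phase for the methylthio member, -99.6 kcal/mol, is lower than that for the ethyl member, -96.2 kcal/mol. Barriers can also be taken straight from the geometry calculations: the barrier in electronic energy above the separated molecules at B3LYP-D3(BJ)/def2-SVP in the gas phase for the ethyl member, 7.0 kcal/mol, is higher than that for the methylthio member, 2.0 kcal/mol.

How does the C6-C8 distance at the transition state go with the barrier in this pair?

In this pair the lower barrier in electronic energy above the separated molecules at ωB97M-V/def2-TZVP//B3LYP-D3(BJ)/def2-SVP in the gas phase goes with the longer C6-C8 distance at the transition state.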